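`N[C@@H:5]([OH:2])[CH2:7][OH:3]`

The bonds to be made are C5-O3 and C7-O2, and the bonds to be broken are C5-O2 and C7-O3, in the step `N[C@@H:5]([OH:2])[CH2:7][OH:3]>>N[C@H:5]([OH:3])[CH2:7][OH:2]`. This step is classed by the bonds that change in it: two carbon-oxygen bonds form and two carbon-oxygen bonds break; the other members are steps that start from one molecule, taken from two public data sets and computed anew, that share this pattern. Membership goes by the changing bonds and by which of them share an atom, not by what else the molecule bears; the largest member has 9 non-hydrogen atoms. The reactant is an open chain of two bonded carbon atoms, C5 and C7, carrying one amino group and two hydroxyl groups. C5 is a stereocentre: it bears the amino group, one hydrogen, the hydroxyl oxygen O2 and C7. C7 is a methylene carbon, with two hydrogens, C5 and the hydroxyl oxygen O3. Each of the two oxygens carries one hydrogen as drawn. In this step each oxygen parts from the carbon that holds it in the reactant and takes up a bond to the other carbon of the chain. At the saddle point the reacting atoms C5, O3, C7 and O2 form a ring of four atoms. In the product, O3 is new on C5, beside the amino group and the hydrogen, and O2 is new on C7, beside its two hydrogens. The product is drawn as the mirror image of the reactant, with the configuration at C5 inverted. Counted from the minimum at the reactant end of the path: electronic energies, gas phase, geometries from B3LYP-D3(BJ)/def2-SVP throughout. Between B3LYP/def2-SVP and B3LYP-D3(BJ)/def2-SVP this step's barrier moves by -0.2 kcal/mol: from 83.7 kcal/mol to 83.5 kcal/mol. For that change the class's median is -0.3 kcal/mol over 127 steps computed alike; eight of ten lie between -0.6 kcal/mol and 0.0 kcal/mol; this step lies inside that span. In the median the class hardly moves, by -0.3 kcal/mol: what matters is the allowance; what carries over to a next step computed alike is the barrier at B3LYP/def2-SVP plus the class's median, with an allowance of 0.3 kcal/mol, as an estimate of the barrier at B3LYP-D3(BJ)/def2-SVP: of the steps counted, eight of ten or more bear that out. This step itself: 83.7 kcal/mol at B3LYP/def2-SVP against 83.5 kcal/mol at B3LYP-D3(BJ)/def2-SVP, 0.2 kcal/mol apart; with the median added 83.4 kcal/mol, 0.1 kcal/mol apart: within the allowance. This step is one of the 127 steps counted.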